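In `[H]/N=[C:7]1/[CH2:4][O:6][NH:9][CH:1]1O>>[H]/[O+]=[CH:1]\[NH:9][O-:6].N=[C:7]=[CH2:4]` two ring bonds break, C4-O6 and C1-C7. The starting material is a five-membered ring holding one oxygen and one nitrogen side by side, with an imine group on one ring carbon and a hydroxyl group on its neighbour. The ring comes apart into two molecules, a three-atom cumulated imine and a protonated formyl piece carrying a nitrogen-bound oxide. In the calculation, at the product end of the path the product molecules lie side by side in one complex.

The IAO charges on the labelled atoms, at B3LYP-D3(BJ)/def2-SVP, in e, each at the reactant end of the path, at the transition state and at the product end: O6 -0.31, -0.44, -0.56; C4 -0.07, -0.29, -0.46; C7 0.14, 0.11, 0.21; C1 0.14, 0.16, 0.17; N9 -0.23, -0.03, 0.04.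

C4 is the ring methylene group, bonded to the ring oxygen on one side and to the imine carbon on the other, and it ends up as the terminal methylene of the small cumulated product. The calculation finds that among the labelled atoms C4 has become more negative by 0.22 e on the way to the transition state, more than any other. N9 is the ring nitrogen with one hydrogen on it, sitting between the ring oxygen and the hydroxyl-bearing carbon. For that atom, among the labelled atoms N9 has become more positive by 0.20 e on the way to the transition state, more than any other.

The Wiberg bond orders (IAO basis, at B3LYP-D3(BJ)/def2-SVP) of the bonds that change, again at the reactant end of the path, the transition state and the product end: C4-O6 0.96, 0.35, 0.02; C1-C7 0.92, 0.39, 0.00; C4-C7 0.98, 1.45, 1.84; C1-N9 1.00, 1.25, 1.51.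

The transition state has a single imaginary frequency of 528i cm-1; of the stretching of the two breaking bonds in that mode C1-C7 makes up the largest share, 72%.

The Wiberg orders of an atom's own changing bonds, summed at the reactant end of the path, then at the transition state, then at the product end: C4 (C4-O6 and C4-C7): 1.94, 1.80, 1.86, with a value at the transition state that is neither its lowest nor its highest by as much as 0.10.

Opening the ring at C4-O6 and C1-C7 costs a 60.6 kcal/mol barrier in electronic energy above the minimum at the reactant end of the path at ωB97M-V/def2-TZVP//B3LYP-D3(BJ)/def2-SVP in the gas phase.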